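On the left of `Fc1c(F)c(F)c([C:9](=[O:7])[N-:8][N+:1]#[C:2]c2ccccc2)c(F)c1F>>Fc1c(F)c(F)c(-[c:9]2[o:7][c:2](-c3ccccc3)[n:1][n:8]2)c(F)c1F`, a phenyl ring sits on C2, which is triply bonded to N1, the atom with the formal positive charge. Next to N1 stands N8 with the formal negative charge, and N8 is bonded to the carbonyl carbon C9, which bears O7 and a pentafluorophenyl ring. On the right, these five atoms form one ring, closed by the new bond C2-O7. In the drawn ring, N1-C2 drops to a double bond, C9-O7 drops to a single bond and N8-C9 rises to a double bond. The step drawn here, read from left to right, is a ring closure of an N-acyl nitrile imine to a 1,3,4-oxadiazole.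

How high is the barrier to this closure, and how far does that number differ from level to level? The saddle point and the minima on both sides were optimised at B3LYP-D3(BJ)/def2-SVP, and each other level is a single point on those geometries. Throughout, barriers are counted from the reactant at its lowest located minimum; unless something else is named they are given in electronic energy, in the gas phase, at B3LYP-D3(BJ)/def2-SVP.

The order runs one functional after another, one basis set after another. To begin, in electronic energy in the gas phase, the change from B3LYP-D3(BJ)/def2-SVP to B3LYP/6-31G(d)//B3LYP-D3(BJ)/def2-SVP moves the barrier, counted from the reactant at its lowest located minimum, by 0.8 kcal/mol, which counts as about the same. With the other basis set of that pair, in electronic energy in the gas phase, the change from B3LYP-D3(BJ)/def2-SVP to B3LYP/def2-SVP//B3LYP-D3(BJ)/def2-SVP raises the barrier, counted from the reactant at its lowest located minimum, by 1.3 kcal/mol. The next pair of levels shares a functional, and on its first basis set, in electronic energy in the gas phase, the change from B3LYP-D3(BJ)/def2-SVP to PBE0-D3(BJ)/def2-SVP//B3LYP-D3(BJ)/def2-SVP moves the barrier, counted from the reactant at its lowest located minimum, by 0.4 kcal/mol, which counts as about the same. On its second basis set, in electronic energy in the gas phase, the change from B3LYP-D3(BJ)/def2-SVP to PBE0-D3(BJ)/def2-TZVP//B3LYP-D3(BJ)/def2-SVP moves the barrier, counted from the reactant at its lowest located minimum, by 0.0 kcal/mol, which counts as about the same. The remaining level stands alone in this series, and for it, in electronic energy in the gas phase, the change from B3LYP-D3(BJ)/def2-SVP to ωB97X-D/6-311+G(d,p)//B3LYP-D3(BJ)/def2-SVP moves the barrier, counted from the reactant at its lowest located minimum, by 0.2 kcal/mol, which counts as about the same.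

Now the barriers themselves, in the same order of levels, headed by the geometry's own. On the geometries optimised at B3LYP-D3(BJ)/def2-SVP, the saddle point's and those of the minima on both sides, the barrier in electronic energy above the reactant at its lowest located minimum in the gas phase comes to 7.1 kcal/mol at B3LYP-D3(BJ)/def2-SVP, 6.3 kcal/mol at B3LYP/6-31G(d), 8.4 kcal/mol at B3LYP/def2-SVP, 7.5 kcal/mol at PBE0-D3(BJ)/def2-SVP, 7.1 kcal/mol at PBE0-D3(BJ)/def2-TZVP and 7.3 kcal/mol at ωB97X-D/6-311+G(d,p).

And the two ends of the step, the open chain and the closed ring? The geometry's own level yields a -31.6 kcal/mol reaction energy in electronic energy between the separate, relaxed molecules of the two sides at B3LYP-D3(BJ)/def2-SVP in the gas phase. Next stand a -34.0 kcal/mol reaction energy in electronic energy between the separate, relaxed molecules of the two sides at B3LYP/6-31G(d)//B3LYP-D3(BJ)/def2-SVP in the gas phase and a -30.5 kcal/mol reaction energy in electronic energy between the separate, relaxed molecules of the two sides at B3LYP/def2-SVP//B3LYP-D3(BJ)/def2-SVP in the gas phase. The pair after them yields a -36.0 kcal/mol reaction energy in electronic energy between the separate, relaxed molecules of the two sides at PBE0-D3(BJ)/def2-SVP//B3LYP-D3(BJ)/def2-SVP in the gas phase and a -35.8 kcal/mol reaction energy in electronic energy between the separate, relaxed molecules of the two sides at PBE0-D3(BJ)/def2-TZVP//B3LYP-D3(BJ)/def2-SVP in the gas phase. The series closes with a -34.4 kcal/mol reaction energy in electronic energy between the separate, relaxed molecules of the two sides at ωB97X-D/6-311+G(d,p)//B3LYP-D3(BJ)/def2-SVP in the gas phase.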